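Look first at what the drawings give you. The ring partner is `Br[c:5]1[cH:2][cH:6]o[cH:9]1`, a furan whose bromine sits on C5, next to C9, and that bromine stays put in both members. The alkene partner of the bromo member is `[CH2:1]=[C:7](Br)C(=O)OC`: C7 carries an ester group and a bromine, and C1 is a methylene end. The fluoro member has `[CH2:1]=[C:7](F)C(=O)OC` instead, with fluorine on C7. Two bonds must form in each case, C6-C7 and C9-C1. So what has changed, and where? One halogen, and it stands directly on C7, an atom that gains a bond.

What should that halogen do? The forecaster reasoned that the lone pairs of fluorine would donate into the alkene and push its empty orbital upward. That push would partly undo the activation by the ester group. The forecaster thought that bromine would mix a low-lying antibonding orbital into the alkene and pull the empty orbital down (the mixing is a mistake: the C-Br antibonding orbital lies in the alkene's plane, orthogonal to the π system, and bromine pulls by induction instead). Its diffuse electrons should also make an attractive contact with the furan ring. Against this, the forecaster argued that the size of bromine at C7 should cost something, and that fluorine should gain from ending on a saturated carbon. The forecaster concluded that the electronic effects of bromine would outweigh both and give the bromo member the lower barrier, and it guessed a figure for the gap.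

What follows is electronic energy at ωB97M-V/def2-TZVP on geometries from B3LYP-D3(BJ)/def2-SVP in the gas phase wherever nothing else is named, with each barrier counted from the separated molecules. The blind forecast that the bromo member would have the lower barrier holds: the barrier in electronic energy above the separated molecules at ωB97M-V/def2-TZVP//B3LYP-D3(BJ)/def2-SVP in the gas phase for the bromo member, 16.4 kcal/mol, is lower than that for the fluoro member, 18.9 kcal/mol. As for the size of the gap, the blind forecast of 1.5 kcal/mol for the gap by which the bromo member would lie below the other, both barriers taken in electronic energy above the separated molecules at ωB97M-V/def2-TZVP//B3LYP-D3(BJ)/def2-SVP in the gas phase, came out 1.0 kcal/mol too small, which counts as a hit. Across the pair, the barrier in electronic energy above the separated molecules at ωB97M-V/def2-TZVP//B3LYP-D3(BJ)/def2-SVP in the gas phase of the bromo member lies 2.5 kcal/mol below that of the fluoro member.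

Now open up each transition state. Which bond do you ask about now? Take the one that ends on the carbon carrying the halogen. Bond orders are Wiberg bond orders in the IAO basis, at B3LYP-D3(BJ)/def2-SVP. The share of its change in bond order that C6-C7 has made at the transition state of the fluoro member, 31%, is larger than that at the transition state of the bromo member, 25%.

Then turn to the other new bond, C9-C1, at the methylene end of the alkene partner. At the transition state of the bromo member, C9-C1 is further along than C6-C7, and C9-C1 is further along than C6-C7 at the transition state of the fluoro member. The two members are about the same in the mean share of their change in bond order that the two forming bonds have made and the share of its change in bond order that C9-C1 has made, all at the transition state.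

How evenly do the two forming bonds move in each member? The synchronicity at the transition state of the fluoro member, 0.71, is larger than that at the transition state of the bromo member, 0.59. And where on the path do these saddle points stand? The transition state is central in both members.

Where does the step end? The reaction energy in electronic energy between the separate, relaxed molecules of the two sides at ωB97M-V/def2-TZVP//B3LYP-D3(BJ)/def2-SVP in the gas phase for the fluoro member, -16.5 kcal/mol, is higher than that for the bromo member, -18.2 kcal/mol.

You can now set a second pair of barriers beside the first: the barrier in electronic energy above the separated molecules at B3LYP-D3(BJ)/def2-SVP in the gas phase for the fluoro member, 14.6 kcal/mol, is higher than that for the bromo member, 11.5 kcal/mol.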